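Next to the reacting carbons of the alkyne `COB(OC)[C:2]#[CH:8]` stands a boron atom with two methoxy groups: it is bonded to C2, while C8 carries a hydrogen. The partner is nitrous oxide, `[N-:4]=[N+:9]=[O:7]`, an open chain of three atoms with O7 at one end, N4 at the other and N9 in the middle; as drawn, N9 has a positive formal charge and N4 a negative one, and neither end carries any further group. The reaction as drawn is `[N-:4]=[N+:9]=[O:7].COB(OC)[C:2]#[CH:8]>>COB(OC)[c:2]1[o:7][n:9][n:4][cH:8]1`. The step drawn here, read from left to right, is a 1,3-dipolar cycloaddition of nitrous oxide to an alkyne. The product, `COB(OC)[c:2]1[o:7][n:9][n:4][cH:8]1`, is an uncharged molecule built on a five-membered ring of one oxygen, two nitrogens and two carbons. Two bonds are new on the product side: O7-C2 joins the oxygen end of the chain to the boron-bearing carbon, and N4-C8 joins the nitrogen end to the carbon with the hydrogen. No bond is gone outright. C2-C8, a triple bond in the alkyne, stands in the product as a ring bond between the two carbons, and O7-N9 and N9-N4, drawn double in nitrous oxide, stand there as ring bonds too. The formal charges on N4 and N9 are gone from the drawing. One set of geometries, optimised at B3LYP-D3(BJ)/def2-SVP, serves both levels; the comparison is of electronic energies in the gas phase; each reaction energy is taken between the separate, relaxed molecules of the two sides. This step's reaction energy reads -42.4 kcal/mol at B3LYP-D3(BJ)/def2-SVP and -36.6 kcal/mol at B3LYP-D3(BJ)/def2-TZVP, a shift of +5.8 kcal/mol. In this class, with 119 steps counted, the same change of level shifts the reaction energy by +5.8 kcal/mol in the median, by +5.3 kcal/mol to +6.3 kcal/mol in eight of ten; this step is among those counted and lies inside that span. As to a further step of the class, the class's rule gives that step's reaction energy at B3LYP-D3(BJ)/def2-TZVP as the one at B3LYP-D3(BJ)/def2-SVP plus 5.8 kcal/mol, with a margin of 0.5 kcal/mol (how far that span reaches from its median); the margin tells how well the one level can stand in for the other in this class, not how accurate either is. On this step -42.4 kcal/mol plus 5.8 kcal/mol gives -36.6 kcal/mol, which is the value computed at B3LYP-D3(BJ)/def2-TZVP to the tenth; without the median shift the two values lie 5.8 kcal/mol apart.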